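A: The forecaster had the drawing, the list of changing bonds and the method, and it had no number from the calculation. The drawing is `[H]/N=[C:1](\N)[N:3](C)[CH2:5][N:2](C)C>>C[N:3]=[CH2:5].[H]/N=[C:1](\N)[N:2](C)C`.

B: Read it for me, atom by atom, before anyone talks about energies.

A: C1 carries an imine nitrogen, an amino group and N3. N3 bears one methyl group and is joined through the methylene carbon C5 to N2, and N2 bears two methyl groups. On the product side, N2 sits on C1, and N3 and C5 leave as a small imine.

B: So which bonds are involved?

A: N2-C1 forms, while N3-C1 and C5-N2 break. C5-N3 rises to a double bond. The reacting atoms C1, N3, C5 and N2 make a ring of four atoms at the transition state.

B: What could one reason from that alone?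

A: The forecaster reasoned that the tertiary nitrogen N2 would be a good nucleophile toward C1. It expected the imine nitrogen beside C1 to take up electron density as N2 came in. It thought that the lone pair of N3 would be shared with C1 and, mistakenly, that this would weaken N3-C1 somewhat, when such sharing in fact strengthens that bond. The pi bond developing between N3 and C5 should ease the departure.

B: Then the barrier should be easy, surely?

A: The forecaster judged that the ring of four atoms would exact the greater price. It thought that exchanging a single bond for a double bond would add to that price.

B: And the geometry of the saddle point?

A: It expected all three forming and breaking bonds to stand near the middle of their change. The forecaster argued that conjugation at C1 would reinforce N3-C1, so that bond should stay the tighter of the two breaking bonds. It expected C5-N2 to stretch further, because breaking that bond alone should bring little relief. A synchronous ring should keep the transition state central.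

B: Now the calculation. What is the convention for energy?

A: Energies are given in electronic energy at ωB97M-V/def2-TZVP//B3LYP-D3(BJ)/def2-SVP in the gas phase, unless something else is named, and a barrier is counted from the minimum at the reactant end of the path.

B: What does the overall step come to?

A: For the whole step the calculation has a reaction energy in electronic energy between the minima at the two ends of the path at ωB97M-V/def2-TZVP//B3LYP-D3(BJ)/def2-SVP in the gas phase that comes to 10.9 kcal/mol.

B: And the climb?

A: The saddle point carries a single imaginary frequency of 269i cm-1. The path over it has a 58.3 kcal/mol barrier in electronic energy above the minimum at the reactant end of the path at ωB97M-V/def2-TZVP//B3LYP-D3(BJ)/def2-SVP in the gas phase. The blind forecast of 40.0 kcal/mol for the barrier in electronic energy above the minimum at the reactant end of the path at ωB97M-V/def2-TZVP//B3LYP-D3(BJ)/def2-SVP in the gas phase lies 18.3 kcal/mol under the calculated value.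

B: Take the breaking bonds one at a time, starting from C1.

A: The optimised structures give N3-C1 measuring 1.39 Å at the reactant end of the path and N3-C1 measuring 2.06 Å at the transition state. The forecast of 1.90 Å for N3-C1 is 0.16 Å shorter than the calculated value.

B: The bond at the methylene carbon?

A: Here the path shows C5-N2 measuring 1.44 Å at the reactant end of the path and C5-N2 measuring 1.59 Å at the transition state. The forecast of 2.05 Å for C5-N2 is 0.46 Å longer than the calculated value.

B: What about the new bond at C1?

A: It appears with N2-C1 measuring 1.59 Å and N2-C1 measuring 1.40 Å at the product end of the path.

B: How far has each bond come in electronic terms?

A: Bond orders are Wiberg bond orders in the IAO basis and charges are IAO charges, at B3LYP-D3(BJ)/def2-SVP. The saddle point has an N2-C1 bond order of 0.77 at the transition state, an N3-C1 bond order of 0.32 and a C5-N2 bond order of 0.78. The bond between N3 and C5 shows a C5-N3 bond order of 1.17. N2-C1 has made 71% of its change in bond order, and N3-C1 has made 71% of its change in bond order. C5-N2 has made 23% of its change in bond order. The ring is thus less synchronous than the forecaster expected, with N2-C1 and N3-C1 past the middle of their change and C5-N2 short of it.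

B: What do the two nitrogens carry?

A: The calculation assigns N3 with a charge of -0.22 e at the reactant end of the path and N3 with a charge of -0.50 e at the transition state. For the other nitrogen it assigns N2 with a charge of -0.24 e at the reactant end of the path and N2 with a charge of -0.01 e at the transition state.

B: And the motion across the saddle point?

A: N3-C1 makes up 76% of the stretching of the three forming and breaking bonds in the imaginary mode, and C5-N2 makes up 17% of the stretching of the three forming and breaking bonds in the imaginary mode. Along the path N3-C1 changes before C5-N2, and along the path C5-N2 lags behind N2-C1.

B: Where does that leave the saddle point as a whole?

A: The path has a single stage, and on average the three forming and breaking bonds stand at 55% of their change in bond order at the transition state. The blind forecast that the transition state would be central holds: the saddle point is central.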